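`COC(OC)[C:2]#[C:3][C:7](C)(C)[O:1][S:4]C`

A: The forecaster thought of the tertiary carbon C7 straight away. Here is the step as drawn: `COC(OC)[C:2]#[C:3][C:7](C)(C)[O:1][S:4]C>>COC(OC)[C:2](=[C:3]=[C:7](C)C)[S@@:4](C)=[O:1]`. As drawn, from left to right, this step is a [2,3]-sigmatropic rearrangement of a propargylic sulfenate to an allenyl sulfoxide.

B: What can anyone read off the drawing?

A: On the left a chain runs from the acetal carbon through C2 and C3 to C7. The triple bond lies between C2 and C3. C7 bears two methyl groups and O1, O1 is bonded to S4, and S4 carries a methyl group. On the right, C2 holds the acetal carbon and S4, C2, C3 and C7 form the allene, and O1 sits on S4 alone as the sulfoxide oxygen. C2-S4 forms, C7-O1 breaks, C2-C3 drops to a double bond, and C3-C7 and O1-S4 rise to double bonds. The reacting atoms O1, S4, C2, C3 and C7 form a ring of five atoms at the transition state.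

B: Back to C7, then. What was the thought there?

A: The forecaster reasoned that C7 would gain some positive character as its bond to oxygen stretched, and that this would ease the cleavage.

B: Was that the only substituent it weighed?

A: The forecaster argued that the acetal group would be mildly withdrawing through its two oxygens, and that C2 would then be a somewhat better acceptor for the sulfur lone pair.

B: What did those two thoughts do to its barrier?

A: The forecaster concluded that both effects would pull the barrier down a little. It judged that entropy should count for little in a unimolecular shift with a preorganized cyclic geometry.

B: And where on the path would the saddle point lie?

A: The forecaster argued that a weak sulfur-oxygen single bond would give way to a strong sulfoxide bond and a conjugated allene. It concluded that the step should be strongly downhill, and that the transition state should be early, on the reactant side.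

B: What would that mean for the two bonds that change?

A: The forecaster expected the forming carbon-sulfur bond to be still long, since it assumed long sulfur bonds and an early event. It expected the breaking carbon-oxygen bond to be stretched only moderately.

B: Let us turn to the calculation. How are its energies counted?

A: Unless something else is named, barriers are counted from the reactant at its lowest located minimum and given in free energy (low modes after Grimme, 1 M), in the gas phase, at ωB97M-V/def2-TZVP//B3LYP-D3(BJ)/def2-SVP.

B: How high is the climb?

A: In the calculation, on the geometries optimised at B3LYP-D3(BJ)/def2-SVP, the saddle point's and those of the minima on both sides, the barrier in free energy (low modes after Grimme, 1 M) above the reactant at its lowest located minimum in the gas phase comes to 16.9 kcal/mol at B3LYP-D3(BJ)/def2-SVP, 21.7 kcal/mol at M06-2X/6-31G(d), 20.0 kcal/mol at ωB97X-D/6-311+G(d,p), 21.3 kcal/mol at ωB97X-D/def2-SVP and 17.3 kcal/mol at ωB97M-V/def2-TZVP. The blind forecast of 18.0 kcal/mol for the barrier in free energy (low modes after Grimme, 1 M) above the reactant at its lowest located minimum at ωB97M-V/def2-TZVP//B3LYP-D3(BJ)/def2-SVP in the gas phase came out 0.7 kcal/mol too high, which counts as a hit.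

B: Does a continuum medium move that?

A: Going from the gas phase to the SMD (solvation model based on density) continuum model of acetonitrile at B3LYP-D3(BJ)/def2-SVP, in electronic energy, moves the barrier, counted from the reactant at its lowest located minimum, by 0.4 kcal/mol: the two values count as about the same. Next to it, going from the gas phase to the SMD (solvation model based on density) continuum model of toluene at B3LYP-D3(BJ)/def2-SVP, in electronic energy, moves the barrier, counted from the reactant at its lowest located minimum, by 0.1 kcal/mol: the two values count as about the same.

B: And the far end of the path?

A: The step ends with a -3.9 kcal/mol reaction energy in free energy (low modes after Grimme, 1 M) between the reactant and the product, each at its lowest located minimum at ωB97M-V/def2-TZVP//B3LYP-D3(BJ)/def2-SVP in the gas phase.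

B: Now the geometry, beginning with the bond to sulfur.

A: The optimised structures have C2-S4 at 1.87 Å at the product end of the path and C2-S4 at 2.19 Å at the transition state. The forecast of 2.40 Å for C2-S4 came out 0.21 Å too long.

B: And the bond that breaks?

A: Here the calculation has C7-O1 at 1.45 Å at the reactant end of the path and C7-O1 at 1.75 Å at the transition state. The forecast of 1.98 Å for C7-O1 came out 0.23 Å too long.

B: What happens to the charges on sulfur and oxygen?

A: Charges are IAO charges and bond orders are Wiberg bond orders in the IAO basis, at B3LYP-D3(BJ)/def2-SVP. Sulfur appears as S4 with a charge of 0.32 e at the reactant end of the path and as S4 with a charge of 0.70 e at the transition state. The oxygen appears as O1 with a charge of -0.51 e at the reactant end of the path and as O1 with a charge of -0.64 e at the transition state.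

B: Which bond orders go with that?

A: The two bonds in question carry a C2-S4 bond order of 0.45 and a C7-O1 bond order of 0.56. Elsewhere in the ring stand a C3-C7 bond order of 1.24, an O1-S4 bond order of 1.05 and a C2-C3 bond order of 2.29.

B: How many stages does the path have?

A: Along the path the bonds change in one stage.

B: Then how far along is the saddle point?

A: C2-S4 has made 57% of its change in bond order at the transition state, and C7-O1 has made 38% of its change in bond order. C2-S4 is further along than C7-O1 at the transition state. On average the two forming and breaking bonds stand at 48% of their change in bond order at the transition state, with a synchronicity of 0.80 at the transition state. The blind forecast that the transition state would be early does not hold: the saddle point is central.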